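Note to self, start with the drawing: `C1C[N+:9]([O-:4])=[CH:1]C1.C[C:7](CO)=[CH2:6]>>C[C@@:7]1(CO)[C@@H:1]2CCC[N:9]2[O:4][CH2:6]1`

On the left, `[O-:4][N+:9]1=[CH:1]CCC1` has a five-membered ring. C1 carries one hydrogen and is doubly bonded to N9; N9 has the positive formal charge and also carries O4, which has the negative one. The rest of that ring is three methylene groups. The partner, `[CH2:6]=[C:7](C)CO`, has a bare methylene end at C6, doubly bonded to C7, and C7 carries a methyl group and a hydroxymethyl group. Two bonds form: C1-C7 and O4-C6. C1-N9 drops to a single bond, and so does C7-C6. In `C[C@:7]1(CO)[CH2:6][O:4][N:9]2CCC[C@H:1]21` a second five-membered ring runs through C1, C7, C6, O4 and N9, and it shares C1-N9 with the old ring. C7 ends up with four carbon neighbours.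

The step drawn here, read from left to right, is a 1,3-dipolar cycloaddition of a nitrone to an alkene.

The saddle point here is the exo one, with the methyl group on the alkene as reference. It and the minima on both sides were optimised at B3LYP-D3(BJ)/def2-SVP, and every other level in these notes is a single point on those geometries. There are five such single points. How high is the barrier at each level? What reaction energy does each level give? And how far is each barrier from the one at the geometry's own level?

Convention for these notes: the level is B3LYP-D3(BJ)/def2-SVP in the gas phase and the energies are given in electronic energy, unless something else is named; a barrier is counted from the separated molecules.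

The starting number is a barrier of 9.6 kcal/mol in electronic energy above the separated molecules at B3LYP-D3(BJ)/def2-SVP in the gas phase. The first single point comes out with a barrier of 20.3 kcal/mol in electronic energy above the separated molecules at B3LYP/6-31G(d)//B3LYP-D3(BJ)/def2-SVP in the gas phase. The second carries a barrier of 10.3 kcal/mol in electronic energy above the separated molecules at B3LYP-D3(BJ)/6-31G(d)//B3LYP-D3(BJ)/def2-SVP in the gas phase. For the third, the calculation has a barrier of 16.5 kcal/mol in electronic energy above the separated molecules at B3LYP-D3(BJ)/def2-TZVP//B3LYP-D3(BJ)/def2-SVP in the gas phase. The fourth stands at a barrier of 16.0 kcal/mol in electronic energy above the separated molecules at ωB97M-V/def2-TZVP//B3LYP-D3(BJ)/def2-SVP in the gas phase. The fifth closes the set with a barrier of 18.2 kcal/mol in electronic energy above the separated molecules at ωB97X-D/def2-TZVP//B3LYP-D3(BJ)/def2-SVP in the gas phase.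

Now the other end of the step, the product against the two reactants, in the same order. Here the starting number is a -24.8 kcal/mol reaction energy in electronic energy between the separate, relaxed molecules of the two sides at B3LYP-D3(BJ)/def2-SVP in the gas phase. The first single point brings a -16.9 kcal/mol reaction energy in electronic energy between the separate, relaxed molecules of the two sides at B3LYP/6-31G(d)//B3LYP-D3(BJ)/def2-SVP in the gas phase. The second brings a -25.5 kcal/mol reaction energy in electronic energy between the separate, relaxed molecules of the two sides at B3LYP-D3(BJ)/6-31G(d)//B3LYP-D3(BJ)/def2-SVP in the gas phase. The third has a -16.5 kcal/mol reaction energy in electronic energy between the separate, relaxed molecules of the two sides at B3LYP-D3(BJ)/def2-TZVP//B3LYP-D3(BJ)/def2-SVP in the gas phase. The fourth has a -28.5 kcal/mol reaction energy in electronic energy between the separate, relaxed molecules of the two sides at ωB97M-V/def2-TZVP//B3LYP-D3(BJ)/def2-SVP in the gas phase. The fifth has a -24.2 kcal/mol reaction energy in electronic energy between the separate, relaxed molecules of the two sides at ωB97X-D/def2-TZVP//B3LYP-D3(BJ)/def2-SVP in the gas phase.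

Back to the barrier, each single point now set against the geometry's own level. For the first, going from B3LYP-D3(BJ)/def2-SVP to B3LYP/6-31G(d)//B3LYP-D3(BJ)/def2-SVP, in electronic energy in the gas phase, raises the barrier, counted from the separated molecules, by 10.7 kcal/mol. For the second, going from B3LYP-D3(BJ)/def2-SVP to B3LYP-D3(BJ)/6-31G(d)//B3LYP-D3(BJ)/def2-SVP, in electronic energy in the gas phase, moves the barrier, counted from the separated molecules, by 0.7 kcal/mol, which counts as about the same. For the third, going from B3LYP-D3(BJ)/def2-SVP to B3LYP-D3(BJ)/def2-TZVP//B3LYP-D3(BJ)/def2-SVP, in electronic energy in the gas phase, raises the barrier, counted from the separated molecules, by 6.9 kcal/mol. For the fourth, going from B3LYP-D3(BJ)/def2-SVP to ωB97M-V/def2-TZVP//B3LYP-D3(BJ)/def2-SVP, in electronic energy in the gas phase, raises the barrier, counted from the separated molecules, by 6.4 kcal/mol. And for the fifth, going from B3LYP-D3(BJ)/def2-SVP to ωB97X-D/def2-TZVP//B3LYP-D3(BJ)/def2-SVP, in electronic energy in the gas phase, raises the barrier, counted from the separated molecules, by 8.6 kcal/mol.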